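If a paper quotes a barrier for this step, how much does that number depend on the level of theory?

Let's start with the bonds. Two have to be made in `CO[c:2]1[cH:9][cH:7]o[cH:6]1.C1CC([CH:3]=[O:1])C1>>CO[C:2]1=[CH:9][C@@H:7]2O[C@H:6]1[O:1][C@H:3]2C1CCC1`: C7-C3 and C6-O1. Nothing is broken outright, but the drawing changes elsewhere as well: C3-O1 drops to a single bond, C7-C9 drops to a single bond, C2-C6 drops to a single bond, and C9-C2 rises to a double bond. The methoxy group stays on C2, and the cyclobutyl group stays on C3.

As drawn, from left to right, this step is a hetero-Diels-Alder reaction of a diene with a heterodienophile.

At the saddle point the reacting atoms form a ring of six atoms in the exo arrangement. That saddle point and the minima on both sides were optimised at B3LYP-D3(BJ)/def2-SVP, and every other level is a single point on those geometries. So we can ask three plain questions. What does each change of level do to the barrier? How high is the barrier at each level? What reaction energy does each level give?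

Before any energies appear, one convention: unless the sentence names something else, read every energy as electronic energy at B3LYP-D3(BJ)/def2-SVP in the gas phase and every barrier as measured from the separated molecules.

The opening pair of levels shares its basis set and differs by the dispersion term. At B3LYP-D3(BJ)/def2-SVP, in electronic energy, the D3(BJ) dispersion term lowers the barrier, counted from the separated molecules, by 6.7 kcal/mol. Then comes another functional with another basis set. In electronic energy in the gas phase, the change from B3LYP-D3(BJ)/def2-SVP to M06-2X/def2-TZVP//B3LYP-D3(BJ)/def2-SVP raises the barrier, counted from the separated molecules, by 3.1 kcal/mol. One more functional remains, on that same basis set. In electronic energy in the gas phase, the change from B3LYP-D3(BJ)/def2-SVP to PBE0-D3(BJ)/def2-TZVP//B3LYP-D3(BJ)/def2-SVP lowers the barrier, counted from the separated molecules, by 1.4 kcal/mol.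

Now for the barriers themselves, in the same order. The level of the geometries gives a barrier of 22.9 kcal/mol above the separated molecules, in electronic energy at B3LYP-D3(BJ)/def2-SVP in the gas phase. Leaving out the dispersion term, the calculation arrives at a barrier of 29.6 kcal/mol above the separated molecules, in electronic energy at B3LYP/def2-SVP//B3LYP-D3(BJ)/def2-SVP in the gas phase. The next single point carries a barrier of 26.0 kcal/mol above the separated molecules, in electronic energy at M06-2X/def2-TZVP//B3LYP-D3(BJ)/def2-SVP in the gas phase. The last one carries a barrier of 21.5 kcal/mol above the separated molecules, in electronic energy at PBE0-D3(BJ)/def2-TZVP//B3LYP-D3(BJ)/def2-SVP in the gas phase.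

That leaves the two ends of the step, the separate molecules and the bridged product. The level of the geometries gives a reaction energy that comes to 0.0 kcal/mol between the separate, relaxed molecules of the two sides, in electronic energy at B3LYP-D3(BJ)/def2-SVP in the gas phase. Leaving out the dispersion term, we have a reaction energy that comes to 6.3 kcal/mol between the separate, relaxed molecules of the two sides, in electronic energy at B3LYP/def2-SVP//B3LYP-D3(BJ)/def2-SVP in the gas phase. The next single point carries a reaction energy that comes to -2.6 kcal/mol between the separate, relaxed molecules of the two sides, in electronic energy at M06-2X/def2-TZVP//B3LYP-D3(BJ)/def2-SVP in the gas phase. The last one carries a reaction energy that comes to -5.2 kcal/mol between the separate, relaxed molecules of the two sides, in electronic energy at PBE0-D3(BJ)/def2-TZVP//B3LYP-D3(BJ)/def2-SVP in the gas phase.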